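Question: for the step `[Cl:2][C:5][Cl:3].CC(C)[C:8]#[C:1]C(F)(F)F>>CC(C)[C:8]1=[C:1](C(F)(F)F)[C@:5]1([Cl:2])[Cl:3]`, how high is the barrier, how long are the two forming bonds at the transition state, and where on the path does that transition state stand?

The forecaster saw the two structures, the bonds that change, the level, the medium and what was asked, and it saw no number from the calculation: no energy, no length, no bond order and no charge. As drawn, from left to right, this step is an addition of a singlet carbene to an alkyne (a cyclopropene forms). Partner A is `[Cl:2][C:5][Cl:3]`, which bears Cl2, Cl3 and C5, and partner B is `CC(C)[C:8]#[C:1]C(F)(F)F`, which bears C1 and C8.

The structures themselves give this much. C5 carries Cl2 and Cl3, and both chlorines stay on it. In partner B the atoms C8 and C1 are joined by a triple bond; C8 carries an isopropyl group and C1 carries a trifluoromethyl group. As drawn, C5-C8 forms, C5-C1 forms, and C8-C1 is a double bond in the product. The product as drawn holds a three-membered ring.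

The forecaster pictured the flow of electrons from the pi bond of the alkyne into the empty orbital of the carbene as the main interaction. It reasoned that the trifluoromethyl group would pull density away from C1, and that the isopropyl group would give C8 a mild push of electrons. The forecaster took C8 for the richer carbon (probably a mistake, since both groups tend to polarise the pi bond towards C1) and concluded that the carbene should bind the richer carbon more tightly, so C5-C8 should be the shorter forming bond at the transition state. It thought that the trifluoromethyl group would also make the alkyne a weaker nucleophile, and that this would raise the barrier somewhat. The forecaster reasoned that the loss of translational and rotational entropy would add a further cost to the free energy of the climb. It expected an early transition state with two long forming bonds, since the carbene should be very reactive and the step should release a great deal of energy. It guessed a figure for the barrier and for each of the two lengths.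

Now the calculation. It finds that the path has a single stage, and the saddle point has a single imaginary frequency of 270i cm-1.

The geometry of the two forming bonds at that saddle point comes up at once. The optimised structure has C5-C8 at 2.17 Å at the transition state. The forecast of 2.20 Å for C5-C8 is 0.03 Å longer than the calculated value and counts as a hit. The other new bond appears as C5-C1 at 2.62 Å. The forecast of 2.60 Å for C5-C1 is 0.02 Å shorter than the calculated value and counts as a hit. The closed ring has C5-C8 at 1.47 Å at the product end of the path and C5-C1 at 1.45 Å.

The height of the step comes next. Energies are given in free energy (harmonic, 1 M) at ωB97M-V/def2-TZVP//B3LYP-D3(BJ)/def2-SVP in the gas phase, unless something else is named, and a barrier is counted from the separated molecules. The climb comes out as a barrier of 14.2 kcal/mol in free energy (harmonic, 1 M) above the separated molecules at ωB97M-V/def2-TZVP//B3LYP-D3(BJ)/def2-SVP in the gas phase. The blind forecast of 14.0 kcal/mol for the barrier in free energy (harmonic, 1 M) above the separated molecules at ωB97M-V/def2-TZVP//B3LYP-D3(BJ)/def2-SVP in the gas phase lies 0.2 kcal/mol under the calculated value and counts as a hit. Over the step as a whole the calculation reports a reaction energy of -53.8 kcal/mol in free energy (harmonic, 1 M) between the separate, relaxed molecules of the two sides at ωB97M-V/def2-TZVP//B3LYP-D3(BJ)/def2-SVP in the gas phase.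

What does the saddle-point geometry cost each partner? The electronic distortion energy of partner B at B3LYP-D3(BJ)/def2-SVP in the gas phase, 4.0 kcal/mol, is larger than that of partner A, 0.1 kcal/mol. Contact between them brings an electronic interaction energy of -6.7 kcal/mol between the two distorted partners at the transition state at B3LYP-D3(BJ)/def2-SVP in the gas phase. The frontier orbitals of the two partners offer two gaps. The gap from the HOMO of partner B to the LUMO of partner A at B3LYP-D3(BJ)/def2-SVP, 4.7 eV, is smaller than the gap from the HOMO of partner A to the LUMO of partner B at B3LYP-D3(BJ)/def2-SVP, 7.1 eV.

Last comes the state of the bonds. The charges are IAO charges and the bond orders are of Wiberg's kind, in the IAO basis, at B3LYP-D3(BJ)/def2-SVP. The two forming bonds carry a C5-C8 bond order of 0.27 at the transition state and a C5-C1 bond order of 0.23. The triple bond of partner B and the two bonds to chlorine carry a C8-C1 bond order of 2.50, a Cl2-C5 bond order of 1.23 and a C5-Cl3 bond order of 1.22. Charge has moved as well: partner B has given up 0.09 e of charge at the transition state, and partner A has taken up 0.09 e of charge at the transition state. In terms of progress, on average the two forming bonds stand at 24% of their change in bond order at the transition state, with a synchronicity of 0.89 at the transition state. The blind forecast that the transition state would be early holds: the saddle point is early.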